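What sits at the reacting atoms of `CC(C)[C:6]#[CH:5].Cl[B:4](Cl)[Cl:2]>>CC(C)/[C:6](=[CH:5]/[Cl:2])[B:4](Cl)Cl`? In the alkyne `[CH:5]#[C:6]C(C)C`, C5 is the terminal carbon and carries one hydrogen. C6 is the inner carbon and carries an isopropyl group, a branched carbon with two methyl groups on it. The other molecule, boron trichloride `Cl[B:4](Cl)[Cl:2]`, has three chlorines on B4, and the one labelled Cl2 is the one that moves.

As drawn, from left to right, this step is a haloboration of an alkyne, boron and the halogen adding to one side over four centres.

Which bonds change as drawn? Two bonds form and one breaks. C6-B4 forms, joining boron to the inner alkyne carbon. C5-Cl2 forms, joining the moving chlorine to the terminal alkyne carbon. B4-Cl2 breaks, releasing that same chlorine from boron. All three belong to the same step. The carbon-carbon link between the reacting atoms also looks different on the two sides: C6-C5 is drawn as a triple bond in `C#CC(C)C` and as a double bond in `CC(C)/C(=C/Cl)B(Cl)Cl`.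

What does each reacting atom carry at the end? In `CC(C)/[C:6](=[CH:5]/[Cl:2])[B:4](Cl)Cl`, C6 bears the isopropyl group and B4, and is double-bonded to C5. C5 bears its hydrogen and Cl2. B4 bears C6 and the two chlorines that stayed on it, so it is a dichloroboryl group on the alkene.

How do these groups stand around the new double bond? As drawn, B4 and Cl2 lie on the same side of C6-C5. The isopropyl group and the hydrogen on C5 lie on the other side, so the isopropyl group stands opposite Cl2.

Which parts stay untouched? The isopropyl group is drawn the same on both sides of the arrow, and it stays on C6. The hydrogen stays on C5. The two remaining chlorines stay on B4.

Does anything leave? The five carbons of the alkyne, the boron and all three chlorines reappear in the one product, and no species as drawn carries a formal charge.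

A bond's progress is the share made of its change in Wiberg bond order from end to end of the path; the energies, electronic, in the gas phase, at B3LYP-D3(BJ)/def2-SVP, count from the complex of the two partners. This step's barrier is 19.5 kcal/mol and its reaction energy -11.9 kcal/mol. The saddle point in numbers: C6-B4 1.68 Å (bond order 0.68), C5-Cl2 2.38 Å (bond order 0.31) and B4-Cl2 1.95 Å (bond order 0.78).

The 35 steps of its class, computed alike, have a median of 41% for how far the three forming and breaking bonds have come at the saddle point, and eight of ten lie between 36% and 46%; here it is 45% on the mean: this step lies at the upper edge of that span, within a point of its end. Halved at the median of their reaction energies, -12.2 kcal/mol, these steps show a median of 40% at the saddle points of the more downhill half and of 43% in the other half: in this class the bonds have come less far at the saddle points of the more downhill steps; this step is of the less downhill half. Three classes, computed alike and ordered by their median reaction energies, each with that median and, behind it, the median of how far the bonds have come at its saddle points: 108 steps of the kind a 1,5-electrocyclisation of an N-vinyl nitrile imine: -39.9 kcal/mol, 26%; this step's own class, 35 steps: -12.2 kcal/mol, 41%; 494 steps of the kind a retro-hetero-Diels-Alder loss of carbon dioxide from a 3,6-dihydro-2-pyranone to a diene: -0.4 kcal/mol, 53%. A next step of this step's class has 5 points to allow for around the class's median: eight of ten or more of its steps keep within that; less far the more downhill that next step is. At the more reliable ωB97M-V/def2-TZVP the median reaction energy for the 1,5-electrocyclisation of an N-vinyl nitrile imine would be about -51 kcal/mol in place of -39.9 kcal/mol.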